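`COC(=O)[C:8]1=[CH:4][CH:6]=[CH:7][CH2:2][S:3]1>>COC(=O)[C:8](/[CH:4]=[CH:6]\[CH:7]=[CH2:2])=[S:3]`

`C1CC1[C:8]1=[CH:4][CH:6]=[CH:7][CH2:2][S:3]1>>C1CC1[C:8](=[S:3])/[CH:4]=[CH:6]\[CH:7]=[CH2:2]`

One class holds both reactions shown: taken from left to right as drawn, either one is a six-electron ring opening of a 2H-thiopyran, in which the bond from sulfur to the saturated ring carbon breaks, to an open-chain thiocarbonyl compound with a cis middle double bond.

The single change between the two reactions is the group on C8: a methoxycarbonyl group in the methoxycarbonyl member, a cyclopropyl group in the cyclopropyl member. Left-hand side, both members: a six-membered ring running S3, C2, C7, C6, C4, C8 and back to S3, with double bonds at C8-C4 and C7-C6, and with C2 as the ring's methylene carbon. Right-hand side, both members: no six-membered ring, but an open chain running from the methylene end C2 through C7, C6 and C4 to C8, with S3 attached to C8 alone as the thiocarbonyl sulfur. The bond changes are the same in both members. S3-C2 breaks. S3-C8 rises to a double bond, C2-C7 rises to a double bond, and C6-C4 rises to a double bond. C7-C6 drops to a single bond, and C4-C8 drops to a single bond. The changed group stands directly on C8 on both sides, an atom whose bonds to S3 and C4 both change, and C8 is the neighbour of S3, one end of the bond that breaks.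

Reaction energies are ranked with their signs, the more negative being the lower, and not ranked at 1.0 kcal/mol or less apart; the four numbers rest on the structures optimised at B3LYP-D3(BJ)/def2-SVP; one definition serves both members: right-hand side less left-hand side, taken between the reactant and the product, each at its lowest located minimum; the reaction energies compared are electronic ones, for the gas phase.

The reaction energies at M06-2X/def2-TZVP are 24.2 kcal/mol (the methoxycarbonyl member) and 17.1 kcal/mol (the cyclopropyl member): the cyclopropyl member is lower in reaction energy by 7.1 kcal/mol.

For the reaction energy at ωB97M-V/def2-TZVP the calculation returns 25.3 kcal/mol for the methoxycarbonyl member and 17.9 kcal/mol for the cyclopropyl member; the two differ by 7.4 kcal/mol, with the cyclopropyl member the lower.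

On paper, the cyclopropyl member's reaction forwards and the methoxycarbonyl member's backwards add up to an exchange, whose energy is the cyclopropyl member's reaction energy less the methoxycarbonyl member's.

As the level changes, the methoxycarbonyl member's reaction energy shifts by +1.1 kcal/mol, the cyclopropyl member's by +0.8 kcal/mol; with its sign, the difference is -7.1 kcal/mol before and -7.4 kcal/mol after the change, 0.3 kcal/mol apart.

For 263 counted pairs from 242 reactions of the class, signs aside, the median is 1.4 kcal/mol for a reaction energy's shift and 0.3 kcal/mol for a difference's change, and 0.5 kcal/mol bounds the change in eight pairs out of ten; of 221 pairs with a lower member at M06-2X/def2-TZVP, that member is still the lower at ωB97M-V/def2-TZVP in 217, the other one in none, and the call is too close in 4; this pair is one of the pairs counted for the class.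

If a pair is a new one of this class, no correction is applied: the difference at M06-2X/def2-TZVP is taken over at ωB97M-V/def2-TZVP, and eight times out of ten that misses by 0.5 kcal/mol or less; the lower member stays the lower in 217 of 221 pairs that can be ranked; single reaction energies are shifted at least twice as much, 1.4 kcal/mol against 0.3 kcal/mol in the median; the counts compare one setting with the other and give no verdict on either level.

This pair: a change of 0.3 kcal/mol in the difference, within the 0.5 kcal/mol that covers eight pairs in ten; the cyclopropyl member stays the lower member, at M06-2X/def2-TZVP and at ωB97M-V/def2-TZVP.

How often such an estimate holds was counted on some computed cases of the class; for further cases it may hold less often.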